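The pentafluorophenyl member: `C[N:3]1[C:6](=[O:7])[C:1](=O)[C:9](Cl)=[C:2]1c1c(F)c(F)c(F)c(F)c1F>>C/[N:3]=[C:2](\c1c(F)c(F)c(F)c(F)c1F)[C:9](Cl)=[C:1]=O.[C-:6]#[O+:7]`. The isopropoxy member: `CC(C)O[C:2]1=[C:9](Cl)[C:1](=[O:10])[C:6](=[O:7])[N:3]1C>>CC(C)O/[C:2]([C:9](Cl)=[C:1]=[O:10])=[N:3]\C.[C-:6]#[O+:7]`. The pair shown is made of two reactions of a single class: from left to right as drawn, a loss of carbon monoxide from a pyrrole-2,3-dione to an imidoylketene each time.

One swap between the structures: the group on C2 is pentafluorophenyl in the pentafluorophenyl member and isopropoxy, bound through its oxygen, in the isopropoxy member. Left-hand side, each time: one molecule, a five-membered ring with two neighbouring carbonyl groups. Going round it: N3, C6, C1, C9, C2, and back to N3. C6 and C1 are the carbonyl carbons, with chlorine on C9 and a methyl group on N3. Right-hand side, each time: two molecules, an open chain and carbon monoxide. The chain runs N3, C2, C9, C1 and ends in the oxygen that C1 carries on the left; C6 and O7 make up the carbon monoxide.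

Gone on the right: N3-C6 and C6-C1 both break, so the ring is open. New on the right: N3-C2 rises to a double bond, and so does C1-C9, which gives the ketene end. C9-C2 drops to a single bond. C6-O7, a double bond on the left, is a triple bond on the right, with a formal minus charge on C6 and a formal plus charge on O7.

The swapped group sits on C2 on both sides. That puts it on an atom whose bonds change, through N3-C2 and C9-C2. N3, one end of the broken N3-C6, is next to C2; C6-C1 is further off.

A reaction energy is, for both members, the difference between the separate, relaxed molecules of the two sides, left-hand side subtracted from right-hand side; neither kind of energy has structures of its own: structures and harmonic frequencies are those of B3LYP-D3(BJ)/def2-SVP; reaction energies are ranked with their signs, the more negative being the lower, and not ranked at 1.0 kcal/mol or less apart; what is compared throughout is the reaction energy at B3LYP-D3(BJ)/def2-SVP in the gas phase; the conditions behind a free energy are an ideal gas at 1 atm for each molecule, and 298.15 K; two product molecules have more free motion than the one reactant had, and only the free energy counts that gain of entropy. The reaction energies in electronic energy are 43.8 kcal/mol (the pentafluorophenyl member) and 46.3 kcal/mol (the isopropoxy member): the pentafluorophenyl member is lower in reaction energy by 2.5 kcal/mol. In free energy, 27.1 kcal/mol is computed as the reaction energy of the pentafluorophenyl member, 29.5 kcal/mol as that of the isopropoxy member; the difference comes to 2.4 kcal/mol, and the lower value belongs to the pentafluorophenyl member. The isopropoxy member's reaction energy less the pentafluorophenyl member's equals the energy of an exchange on paper, in which the isopropoxy member's reaction runs forwards and the pentafluorophenyl member's backwards. On going from electronic energy to free energy the reaction energy of the pentafluorophenyl member shifts by -16.7 kcal/mol, the one of the isopropoxy member by -16.8 kcal/mol; that takes the difference from +2.5 kcal/mol to +2.4 kcal/mol: a change of 0.1 kcal/mol. Within the class (202 counted pairs from 139 reactions), this change of the kind of energy shifts a reaction energy by 16.5 kcal/mol and the difference within a pair by 0.4 kcal/mol, median sizes; in eight pairs out of ten the difference changes by at most 0.8 kcal/mol; a lower member can be named in electronic energy in 150 pairs: in free energy the same member is lower in 144, the other in none, and the call is too close in 6; this pair is part of that count. Looking ahead to the next pair of this class, estimate the difference in free energy by the one in electronic energy; eight times out of ten the two lie within 0.8 kcal/mol; the lower member stays the lower in 144 of 150 pairs that can be ranked; for a single reaction energy the median shift is 16.5 kcal/mol, two times the difference's 0.4 kcal/mol or more; the accuracy of the harmonic treatment is not what these counts test. In this pair the difference changes by 0.1 kcal/mol, within the rule's 0.8 kcal/mol; and the pentafluorophenyl member keeps the lower reaction energy from electronic energy to free energy.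

How often such an estimate holds was counted on some computed cases of the class; for further cases it may hold less often.

With the geometries unchanged, a better level, ωB97M-V/def2-TZVP, gives electronic reaction energies of +33.5 kcal/mol for the pentafluorophenyl member and +36.0 kcal/mol for the isopropoxy member.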